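`C[C:8](=[O:9])[C:6](c1ccncc1)=[C:4]=[O:10].[CH2:7]=[O:2]>>C[C:8]1=[C:6](c2ccncc2)[C:4](=[O:10])[O:2][CH2:7][O:9]1`

`C[C:8](=[O:9])[C:6](C1OCCO1)=[C:4]=[O:10].[CH2:7]=[O:2]>>C[C:8]1=[C:6](C2OCCO2)[C:4](=[O:10])[O:2][CH2:7][O:9]1`

The pair shown is made of two reactions of a single class: each time, from left to right as drawn, a [4+2] cycloaddition of an alpha-oxoketene with a carbonyl compound to a 1,3-dioxin-4-one.

One group separates the two structures: the substituent on C6. In the 4-pyridyl member it is a pyridine ring joined through the carbon opposite its nitrogen; in the 1,3-dioxolan-2-yl member it is a five-membered ring with two oxygens, joined through the carbon between those oxygens. On the left-hand side of each reaction stand two separate molecules: formaldehyde, made up of C7 and O2 with its hydrogens, and the alpha-oxoketene, in which C6 carries the group and is bonded to the ketene carbon C4 and the acetyl carbon C8. On the right-hand side stands one molecule, with a six-membered ring of C8, C6, C4, O2, C7 and O9. In both reactions, the right-hand side has two bonds that the left-hand side lacks: O9-C7 and C4-O2 are new bonds. The double bonds O9-C8, C6-C4 and C7-O2 each drop to a single bond, and C8-C6 rises to a double bond. The varied group stands directly on C6, an atom whose bonds change, on both sides: on the left between C4 and C8, on the right on a ring atom.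

Both reaction energies are defined alike: the difference between the separate, relaxed molecules of the two sides, with the left-hand side subtracted; at neither level is a structure relaxed again: reactants and products stand as optimised at B3LYP-D3(BJ)/def2-SVP; neither the kind of energy nor the medium changes: each number is an electronic reaction energy in the gas phase; lower means more negative or less positive, and a lower member is named only where the two differ by more than 1.0 kcal/mol.

Taken at B3LYP-D3(BJ)/def2-SVP, the reaction energy is -37.8 kcal/mol in the 4-pyridyl member's case and -37.0 kcal/mol in the 1,3-dioxolan-2-yl member's; the two differ by 0.8 kcal/mol: too close to call.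

For the reaction energy at ωB97M-V/def2-TZVP the calculation returns -37.0 kcal/mol for the 4-pyridyl member and -35.5 kcal/mol for the 1,3-dioxolan-2-yl member: the 4-pyridyl member is lower in reaction energy by 1.5 kcal/mol.

On paper, the 1,3-dioxolan-2-yl member's reaction forwards and the 4-pyridyl member's backwards add up to an exchange, whose energy is the 1,3-dioxolan-2-yl member's reaction energy less the 4-pyridyl member's.

As the level changes, the 4-pyridyl member's reaction energy shifts by +0.8 kcal/mol, the 1,3-dioxolan-2-yl member's by +1.5 kcal/mol; that takes the difference from +0.8 kcal/mol to +1.5 kcal/mol: a change of 0.7 kcal/mol.

The count for this class covers 824 pairs built from 468 reactions: 0.6 kcal/mol is the median size of a difference's change, 1.3 kcal/mol that of a reaction energy's shift; in eight pairs out of ten the change is 1.4 kcal/mol or less; a lower member is named at B3LYP-D3(BJ)/def2-SVP in 551 pairs; at ωB97M-V/def2-TZVP that member stays lower in 472, gives way in 1, and the call is too close in 78; this pair is one of the pairs counted for the class.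

If a further pair from the class is to be judged, take the difference at ωB97M-V/def2-TZVP to be its value at B3LYP-D3(BJ)/def2-SVP: within 1.4 kcal/mol of that value eight times out of ten; the ranking is kept in 472 of 551 ranked pairs; single reaction energies are shifted at least twice as much, 1.3 kcal/mol against 0.6 kcal/mol in the median; what is measured is the change of level, not the error of either level.

For this pair the rule is off by 0.7 kcal/mol, a miss within the 1.4 kcal/mol that covers eight pairs in ten; the call is too close at B3LYP-D3(BJ)/def2-SVP; at ωB97M-V/def2-TZVP the lower reaction energy belongs to the 4-pyridyl member.

How often such an estimate holds was counted on some computed cases of the class; for further cases it may hold less often.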